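`CC(=O)[CH:4]=[N+:1]=[N-:8].CCS[CH:6]=[CH2:7]`

We have two bonds to form, C4-C6 and N8-C7, and we write the whole step on the board: `CC(=O)[CH:4]=[N+:1]=[N-:8].CCS[CH:6]=[CH2:7]>>CCS[C@H:6]1[C@@H:4](C(C)=O)[N:1]=[N:8][CH2:7]1`. Let us read it slowly. C4 carries the acetyl group and a hydrogen, and it is joined to N1, which in turn is joined to N8. C6 carries the ethylthio group and is doubly bonded to C7. Nothing comes apart outright: C4-N1 and C6-C7 each drops to a single bond. C4, N1, N8, C7 and C6 then make up a five-membered ring in the product. As drawn, from left to right, this step is a 1,3-dipolar cycloaddition of a diazo compound to an alkene.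

Now we put our questions to it. How high is the saddle point between these two molecules and that ring? When one of us says "the barrier", which number is meant, and counted from where? And if we hold the structures fixed and change the level of theory, how far does that number move?

Let us place the saddle point itself. In the optimised structure the reacting atoms form a ring of five atoms, and the carbonyl group on C4 is s-trans, with its oxygen on the side of its bond to C4 away from the double bond C4-N1. Before we quote a height, we settle the convention: energies are given in electronic energy at ωB97M-V/def2-TZVP//B3LYP-D3(BJ)/def2-SVP in the gas phase and a barrier is counted from the separated molecules, unless something else is named. On that footing, the step has a barrier of 20.1 kcal/mol at ωB97M-V/def2-TZVP//B3LYP-D3(BJ)/def2-SVP in the gas phase, in electronic energy, above the separated molecules.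

That is one number for this saddle point. We now keep the geometries and set the other levels beside it. One set of structures, the saddle point and the minima on both sides as optimised at B3LYP-D3(BJ)/def2-SVP, gives a barrier in electronic energy above the separated molecules in the gas phase of 14.5 kcal/mol at B3LYP-D3(BJ)/def2-SVP, 18.7 kcal/mol at B3LYP-D3(BJ)/def2-TZVP, 21.9 kcal/mol at M06-2X/def2-TZVP, 17.4 kcal/mol at PBE0-D3(BJ)/def2-TZVP and 20.1 kcal/mol at ωB97M-V/def2-TZVP. Next we take them one at a time, each against the level the geometries come from. Going from B3LYP-D3(BJ)/def2-SVP to B3LYP-D3(BJ)/def2-TZVP//B3LYP-D3(BJ)/def2-SVP, in electronic energy in the gas phase, raises the barrier, counted from the separated molecules, by 4.2 kcal/mol. On the next line of the board, going from B3LYP-D3(BJ)/def2-SVP to M06-2X/def2-TZVP//B3LYP-D3(BJ)/def2-SVP, in electronic energy in the gas phase, raises the barrier, counted from the separated molecules, by 7.4 kcal/mol. And for the third, going from B3LYP-D3(BJ)/def2-SVP to PBE0-D3(BJ)/def2-TZVP//B3LYP-D3(BJ)/def2-SVP, in electronic energy in the gas phase, raises the barrier, counted from the separated molecules, by 2.9 kcal/mol.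

Where does the step lead, once the ring `CCS[C@@H]1CN=N[C@@H]1C(C)=O` is closed? The path shows a reaction energy of -24.1 kcal/mol at ωB97M-V/def2-TZVP//B3LYP-D3(BJ)/def2-SVP in the gas phase, in electronic energy, between the minima at the two ends of the path. The step has a reaction energy of -16.2 kcal/mol at B3LYP-D3(BJ)/def2-SVP in the gas phase, in electronic energy, between the minima at the two ends of the path.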